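`C[S@+:8]([CH-:9]c1ccco1)[C:3](C)(C)[CH3:7]>>C[S:8][CH2:9]c1ccco1.C[C:3](C)=[CH2:7]`

`COC(=O)C[CH-:9][S@@+:8](C)[C:3](C)(C)[CH3:7]>>COC(=O)C[CH2:9][S:8]C.C[C:3](C)=[CH2:7]`

Taken from left to right as drawn, each of the two reactions is an alpha',beta elimination of a free sulfonium ylide over five centres, the ylide carbon taking the beta hydrogen, giving an alkene and a sulfide.

One group separates the two structures: the substituent on the ylide carbon C9. In the 2-furyl member a ring carbon of the furan is bonded directly to C9; in the (methoxycarbonyl)methyl member a methylene carbon stands on C9 and carries the ester group. Each left-hand side is a single molecule, in which the positively charged S8 bears a methyl group, the negatively charged C9 and the carbon C3. C3 in turn carries two methyl groups and the methyl carbon C7, which holds H7. Each right-hand side has two molecules, a sulfide and an alkene, and neither carries a formal charge. Between the two sides, H7-C9 forms, H7-C7 and C3-S8 break, and C7-C3 rises to a double bond. The alkene, built on C3 and C7, is one and the same molecule for both members and holds no part of the changed group. In each sulfide, C9 is bonded to S8, the former H7 and the changed group, which thus stands on an atom whose bonds change, on the left-hand side and on the right-hand side alike.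

The reaction energies compared are electronic ones, for the gas phase; at neither level is a structure relaxed again: reactants and products stand as optimised at B3LYP-D3(BJ)/def2-SVP; two reaction energies within 1.0 kcal/mol of each other are too close to call; otherwise the more negative one is named as the lower; for both members the reaction energy is taken between the separate, relaxed molecules of the two sides, right-hand side less left-hand side.

The reaction energies at M06-2X/def2-TZVP are -22.1 kcal/mol (the 2-furyl member) and -29.6 kcal/mol (the (methoxycarbonyl)methyl member); the two differ by 7.5 kcal/mol, with the (methoxycarbonyl)methyl member the lower.

For the reaction energy at ωB97M-V/def2-TZVP the calculation returns -22.3 kcal/mol for the 2-furyl member and -29.1 kcal/mol for the (methoxycarbonyl)methyl member; the difference comes to 6.8 kcal/mol, and the lower value belongs to the (methoxycarbonyl)methyl member.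

Subtracting the 2-furyl member's reaction energy from the (methoxycarbonyl)methyl member's gives the energy of a formal exchange: the (methoxycarbonyl)methyl member's reaction forwards, the 2-furyl member's backwards.

On going from M06-2X/def2-TZVP to ωB97M-V/def2-TZVP the reaction energy of the 2-furyl member shifts by -0.2 kcal/mol, the one of the (methoxycarbonyl)methyl member by +0.5 kcal/mol; that takes the difference from -7.5 kcal/mol to -6.8 kcal/mol: a change of 0.7 kcal/mol.

In this class, where 45 pairs of 38 reactions are counted, a reaction energy shifts by 0.9 kcal/mol in the median, a difference by 0.4 kcal/mol (sizes only); eight in ten differences change by 0.9 kcal/mol at most; for the 30 pairs that can be ranked at M06-2X/def2-TZVP, the ranking at ωB97M-V/def2-TZVP is the same in 27, reversed in none and too close to call in 3; this pair is one of the pairs counted for the class.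

Looking ahead to the next pair of this class, take the difference at ωB97M-V/def2-TZVP to be its value at M06-2X/def2-TZVP: within 0.9 kcal/mol of that value eight times out of ten; in 27 of the 30 ranked pairs the lower member stays the same; for a single reaction energy the median shift is 0.9 kcal/mol: at least twice a difference's 0.4 kcal/mol; the accuracy of either level is not what these counts test.

The rule, applied to this pair, misses by 0.7 kcal/mol, within the 0.9 kcal/mol allowed; the (methoxycarbonyl)methyl member stays the lower member, at M06-2X/def2-TZVP and at ωB97M-V/def2-TZVP.

How often such an estimate holds was counted on some computed cases of the class; for further cases it may hold less often.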